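`COC(=O)[C:5]1=[C:8](F)[C@@H:4]2CC[C@H:3]1[C:6]2=[O:1]>>COC(=O)[C:5]1=[CH:3]CC[CH:4]=[C:8]1F.[C-:6]#[O+:1]`

`COC(=O)[C:5]1=[C:8](Br)[C@@H:4]2CC[C@H:3]1[C:6]2=[O:1]>>COC(=O)[C:5]1=[CH:3]CC[CH:4]=[C:8]1Br.[C-:6]#[O+:1]`

Read from left to right, both reactions drawn here are of one class: each is a cheletropic loss of carbon monoxide from a cyclic ketone to a diene.

In the fluoro member and the bromo member alike, the reactant has one skeleton: a six-membered carbocycle holding one carbon-carbon double bond and two adjacent methylene groups, spanned by a one-carbon carbonyl bridge. The bridge carbon C6 carries O1 and is bonded to the two bridgeheads, C3 and C4. C5 and C8 are the doubly bonded pair; C5 carries a methyl ester group and is bonded to C3, and C8 is bonded to C4. In each member two bonds break, C4-C6 and C3-C6. C4-C8 and C5-C3 each rise to a double bond, C6-O1 rises to a triple bond, and C8-C5 drops to a single bond. The one group that is changed is the halogen on C8: fluorine in the fluoro member, bromine in the bromo member. C8 keeps its bonds to its neighbours and stands next to C4, a bridgehead that loses its bond to C6. C6 leaves with O1 as carbon monoxide, the product common to both members; the other product is a conjugated cyclohexadiene bearing the ester group on C5 and the halogen on C8.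

No lower barrier is named where the two lie within 1.0 kcal/mol; the barriers are given in electronic energy, all of them at B3LYP-D3(BJ)/def2-SVP; a barrier means, for both members, the height above the reactant at its lowest located minimum; the geometries come from the gas phase for both media. In the gas phase the calculation gives 33.8 kcal/mol for the fluoro member and 35.4 kcal/mol for the bromo member; the fluoro member's is the lower by 1.6 kcal/mol. In a conductor-like polarizable continuum model of acetonitrile the barrier is 35.2 kcal/mol for the fluoro member and 36.4 kcal/mol for the bromo member, a gap of 1.2 kcal/mol with the fluoro member as the lower. From the gas phase to the conductor-like model of acetonitrile the fluoro member's barrier moves by +1.4 kcal/mol and the bromo member's by +1.0 kcal/mol; the gap, the bromo member's barrier less the fluoro member's, goes from +1.6 kcal/mol to +1.2 kcal/mol: a move of 0.4 kcal/mol. Among 320 counted pairs that 264 reactions of the class form, the sizes of the moves have these medians: 2.0 kcal/mol for a barrier, 0.3 kcal/mol for a gap; for eight of ten gaps the move is 0.6 kcal/mol or less; where the gap is called in the gas phase, in 131 pairs, the order holds in the conductor-like model of acetonitrile in 116, turns in none and is too close to call in 15; this pair is one of those counted. When a further pair of the class is taken up, what the gap is in the gas phase serves as the estimate in the conductor-like model of acetonitrile, and eight of ten stay within 0.6 kcal/mol of that; against a gap's 0.3 kcal/mol, a barrier's own median move is 2.0 kcal/mol: twice as much or more; how true the continuum model is lies outside these numbers. Worked on this pair: a move of 0.4 kcal/mol, within the allowance of 0.6 kcal/mol; the order of the two holds, with the fluoro member the lower in the gas phase as in the conductor-like model of acetonitrile.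

How often such an estimate holds was counted on some computed cases of the class; for further cases it may hold less often.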